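The two reactions differ in one group, and that group sits on a reacting atom. In `O=[C:9]=[C:5](F)F.CC[C:8]#[C:7]C[Si](C)(C)C>>CC[C:8]1=[C:7](C[Si](C)(C)C)[C:5](F)(F)[C:9]1=O` the ketene carbon C5 carries two fluorine atoms, C9 carries the oxygen, C8 carries an ethyl group and C7 carries a (trimethylsilyl)methyl group. The partner reaction `O=[C:9]=[C:5](F)F.CC[C:8]#[C:7]C1CCC1>>CC[C:8]1=[C:7](C2CCC2)[C:5](F)(F)[C:9]1=O` has a cyclobutyl group on C7 and is otherwise identical. The (trimethylsilyl)methyl group is joined to C7 through a methylene carbon that bears silicon, and the cyclobutyl group through a ring carbon. Two bonds form, C5-C7 and C9-C8. C5-C9 drops to a single bond, and C8-C7, drawn triple in the alkyne, is drawn double in the product. Each product holds a new four-membered ring. The varied group therefore stands on an atom that gains a bond, and C8, the atom that gains the other new bond, is its direct neighbour. What does the exchange on C7 do to the barrier? Which of the two new bonds responds at the transition state, the one at C7 or the one at its neighbour?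

What follows is electronic energy at ωB97M-V/def2-TZVP on geometries from B3LYP-D3(BJ)/def2-SVP in the gas phase, with each barrier counted from the complex of the two partners, wherever nothing else is named. From the cyclobutyl member to the (trimethylsilyl)methyl member the barrier in electronic energy above the complex of the two partners at ωB97M-V/def2-TZVP//B3LYP-D3(BJ)/def2-SVP in the gas phase goes down by 1.4 kcal/mol, from 5.9 kcal/mol to 4.5 kcal/mol.

Each transition state can now be read bond by bond. The varied group stands on C7. The next bond to ask about is C5-C7. For this bond, C5-C7 at the transition state of the (trimethylsilyl)methyl member, 2.80 Å, is longer than that bond at the transition state of the cyclobutyl member, 2.76 Å. The other new bond ends on C8, the neighbour of C7. For C9-C8, C9-C8 at the transition state of the (trimethylsilyl)methyl member, 2.08 Å, is longer than that bond at the transition state of the cyclobutyl member, 1.96 Å. Which of the two bonds has come further within each member? By bond order is meant the Wiberg bond order in the IAO basis, by charge the IAO charge, at B3LYP-D3(BJ)/def2-SVP. C9-C8 is further along than C5-C7 at the transition state of the cyclobutyl member, and C9-C8 is further along than C5-C7 at the transition state of the (trimethylsilyl)methyl member. As for the position on the path, the transition state is early in both members. Turning to the four reacting carbons, the two members are about the same in the charge on C5, the charge on C9, the charge on C8 and the charge on C7, all at the transition state. The step ends at the products, and the reaction energy in electronic energy between the minima at the two ends of the path at ωB97M-V/def2-TZVP//B3LYP-D3(BJ)/def2-SVP in the gas phase for the cyclobutyl member, -70.8 kcal/mol, and that for the (trimethylsilyl)methyl member, -71.6 kcal/mol, are about the same. Does the barrier go along with the C9-C8 distance at the transition state?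

In this pair the lower barrier in electronic energy above the complex of the two partners at ωB97M-V/def2-TZVP//B3LYP-D3(BJ)/def2-SVP in the gas phase goes with the longer C9-C8 distance at the transition state.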